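Two new bonds have to be made in `Cl/[CH:4]=[CH:1]\[CH:5]=[CH2:3].C[C:9]#[C:7]C#N>>C[C:9]1=[C:7](C#N)[CH2:3][CH:5]=[CH:1][C@@H:4]1Cl`: C3-C7 joins the methylene end of the chain to the carbon carrying the cyano group, and C4-C9 joins the carbon carrying chlorine to the carbon carrying the methyl group. Nothing has to be broken outright: every pair of atoms joined on the left stays joined on the right.

What happens to the bonds already there? C3-C5 drops to a single bond, C1-C4 drops to a single bond, and C5-C1 rises to a double bond. C7-C9, drawn triple on the left, is drawn double on the right.

Which ring comes out of this? Reading round the product from C3 through C5, C1, C4 and C9 to C7 gives a ring of six carbons, with its double bonds at C5-C1 and C7-C9. The step drawn here, read from left to right, is a Diels-Alder reaction with an alkyne as the dienophile. At the saddle point between the two sides, the reacting atoms form a ring of six atoms.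

Where was that saddle point found, and how much hangs on the level at which its energy is taken? The saddle point and the minima on both sides were optimised at B3LYP-D3(BJ)/def2-SVP, in the gas phase. Every other level here is a single point on those structures. The setting, unless another is named: electronic energy, B3LYP-D3(BJ)/def2-SVP, the gas phase, with a barrier measured from the separated molecules.

What does going from the geometry's own level to each of the others do to the barrier? Two of the levels share one basis set, and they come here as a pair. Set against B3LYP-D3(BJ)/def2-SVP, B3LYP/6-31G(d)//B3LYP-D3(BJ)/def2-SVP raises the barrier, counted from the separated molecules, by 9.4 kcal/mol; both barriers are in electronic energy in the gas phase. Its partner on that basis set comes next. Set against B3LYP-D3(BJ)/def2-SVP, B3LYP-D3(BJ)/6-31G(d)//B3LYP-D3(BJ)/def2-SVP moves the barrier, counted from the separated molecules, by 0.4 kcal/mol: the two values count as about the same; both barriers are in electronic energy in the gas phase. One level remains, with a third basis set. Set against B3LYP-D3(BJ)/def2-SVP, B3LYP-D3(BJ)/def2-TZVP//B3LYP-D3(BJ)/def2-SVP raises the barrier, counted from the separated molecules, by 2.8 kcal/mol; both barriers are in electronic energy in the gas phase.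

How high, then, is the barrier at each of the four levels? One set of structures, the saddle point and the minima on both sides as optimised at B3LYP-D3(BJ)/def2-SVP, gives a barrier in electronic energy above the separated molecules in the gas phase of 23.1 kcal/mol at B3LYP-D3(BJ)/def2-SVP, 32.5 kcal/mol at B3LYP/6-31G(d), 22.7 kcal/mol at B3LYP-D3(BJ)/6-31G(d) and 25.9 kcal/mol at B3LYP-D3(BJ)/def2-TZVP.

What of the energy between the two sides of the step? Now the reaction energies. The step as drawn carries a reaction energy that comes to -62.2 kcal/mol between the separate, relaxed molecules of the two sides, in electronic energy at B3LYP-D3(BJ)/def2-SVP in the gas phase. Beside it stands a reaction energy that comes to -54.6 kcal/mol between the separate, relaxed molecules of the two sides, in electronic energy at B3LYP/6-31G(d)//B3LYP-D3(BJ)/def2-SVP in the gas phase. Then comes a reaction energy that comes to -63.4 kcal/mol between the separate, relaxed molecules of the two sides, in electronic energy at B3LYP-D3(BJ)/6-31G(d)//B3LYP-D3(BJ)/def2-SVP in the gas phase. The remaining value is a reaction energy that comes to -56.3 kcal/mol between the separate, relaxed molecules of the two sides, in electronic energy at B3LYP-D3(BJ)/def2-TZVP//B3LYP-D3(BJ)/def2-SVP in the gas phase.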